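Two bonds have to be made in `C=[C:4]=[O:9].O=[C:7]=[CH:8]Cl>>C=[C:4]1[O:9][C:7](=O)[C@H:8]1Cl`: C8-C4 and C7-O9. What has to be broken? Look along the drawing: every pair of atoms bonded on the left of the arrow stays bonded on the right. Two double bonds give way instead: C8-C7 drops to a single bond, and C4-O9 drops to a single bond. The step drawn here, read from left to right, is a [2+2] cycloaddition of two ketenes to a 4-alkylidene beta-lactone (the diketene type).

Now take each partner in turn. You start with `C=[C:4]=[O:9]`, the parent ketene. Its chain runs from a methylene end through C4 to O9, with a double bond on each side of C4. What does C4 carry? Only those two neighbours, the methylene carbon and O9, and O9 has no neighbour beyond C4. The other partner, `O=[C:7]=[CH:8]Cl`, is chloroketene. Here C7 is the central carbon, double-bonded to an outer oxygen on one side and to C8 on the other. C8 is the substituted end: it carries one hydrogen and one chlorine.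

Which atoms pair up? C8, the carbon with the chlorine, joins C4, the central carbon of the parent ketene. C7, the central carbon of chloroketene, joins O9, the oxygen of the parent ketene. Now walk round the product, `C=[C:4]1[O:9][C:7](=O)[C@H:8]1Cl`: C4 is bonded to O9, O9 to C7, C7 to C8, and C8 back to C4. That makes a ring of four atoms.

What does each of these atoms bear in the product? C4 keeps the methylene carbon, and that double bond now stands outside the ring. O9 sits in the ring between C4 and C7. C7 keeps its outer oxygen as a carbonyl group, and with O9 it forms the ester link of the lactone. C8 keeps its chlorine and its hydrogen, and it is drawn as a stereocentre. The bond to the methylene end and the bond from C7 to its outer oxygen are drawn double on both sides of the arrow.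

Energies are electronic, at B3LYP-D3(BJ)/def2-SVP in the gas phase, counted from the complex of the two partners; how far a bond has come means the share made of its change in Wiberg bond order between the path's two ends. 21.7 kcal/mol is the barrier, -26.5 kcal/mol the reaction energy. The saddle point has C8-C4 at 1.84 Å (bond order 0.50) and C7-O9 at 2.36 Å (bond order 0.14). On the mean the two forming bonds have come 32% of their way at the saddle point; the 251 steps of its class computed alike show a median of 33%, eight of ten between 26% and 44%: this step lies inside that span. Halved at the median of their reaction energies, -30.8 kcal/mol, these steps show a median of 28% at the saddle points of the more downhill half and of 39% in the other half: in this class the bonds have come less far at the saddle points of the more downhill steps; this step is of the less downhill half. Three classes computed alike, in the order of their median reaction energies, each with that median and with the median of how far the bonds have come at its saddle points: a 1,3-dipolar cycloaddition of a nitrile oxide to an alkyne, 118 steps: -76.2 kcal/mol, 18%; this step's class, 251 steps: -30.8 kcal/mol, 33%; a Diels-Alder reaction of an azine with an alkene, 210 steps: -7.0 kcal/mol, 42%. In 97 of every 100 steps of this step's class the bond that stands in C8-C4's place is further along at the saddle point than the one in C7-O9's, in 0 the other way round; in 3 the two are level or no call can be made; in this step C8-C4 is the further along. On a next step of this step's class allow for 11 points to either side of the class's median: eight of ten or more of its steps lie within that; less far the more downhill that next step is. At the more reliable ωB97M-V/def2-TZVP the median reaction energy for the Diels-Alder reaction of an azine with an alkene would be about -13 kcal/mol in place of -7.0 kcal/mol.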